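The 4-chlorophenyl member: `Clc1ccc(/[CH:1]=[S+:4]/[O-:6])cc1.c1csc([C:8]#[CH:7])c1>>Clc1ccc([C@@H:1]2[S:4][O:6][CH:7]=[C:8]2c2cccs2)cc1`. The isopropyl member: `CC(C)/[CH:1]=[S+:4]/[O-:6].c1csc([C:8]#[CH:7])c1>>CC(C)[C@@H:1]1[S:4][O:6][CH:7]=[C:8]1c1cccs1`. As drawn, from left to right, either reaction is a 1,3-dipolar cycloaddition of a sulfine (a thiocarbonyl oxide) to an alkyne.

The 4-chlorophenyl member and the isopropyl member share one alkyne partner, a thiophene ring carrying a terminal alkyne: C8 is bonded to the ring, and C7, at the open end, carries a hydrogen. The other partner in each reaction is a sulfine with the chain C1, S4, O6. C1 is double-bonded to S4 and carries one hydrogen, and S4 is bonded to O6. S4 carries a formal positive charge and O6 a formal negative one.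

Two bonds form in each reaction, C1-C8 and O6-C7, and they close a five-membered ring of C1, S4, O6, C7 and C8. The C1-S4 double bond drops to a single bond. The C8-C7 triple bond drops to a double bond. The formal charges on S4 and O6 are gone in the products.

The one group that changes stands directly on C1, an atom that gains a bond. In the 4-chlorophenyl member it is a benzene ring joined to C1 through one ring carbon, with chlorine at the para position. In the isopropyl member it is a carbon carrying one hydrogen and two methyl groups.

Each product is a neutral ring. Its C1 is a saturated carbon bearing hydrogen, S4, C8 and the changed group. Its C8 carries the thiophene ring, and its C7 carries a hydrogen and is bonded to O6.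

The kind of energy and the level stay the same throughout: electronic energy, at B3LYP-D3(BJ)/def2-SVP; each structure is the one optimised in the gas phase, and the solvent model is laid on it by a single point; no lower barrier is named where the two lie within 1.0 kcal/mol; the two barriers have one kind of zero: the separated molecules. The barriers in the gas phase are 6.4 kcal/mol for the 4-chlorophenyl member and 9.8 kcal/mol for the isopropyl member; the gap is 3.4 kcal/mol, and the lower barrier is the 4-chlorophenyl member's. In a conductor-like polarizable continuum model of toluene one finds a barrier of 8.5 kcal/mol for the 4-chlorophenyl member and of 12.0 kcal/mol for the isopropyl member: the 4-chlorophenyl member has the lower one, by 3.5 kcal/mol. Going from the gas phase to the conductor-like model of toluene, the barrier of the 4-chlorophenyl member moves by +2.1 kcal/mol, that of the isopropyl member by +2.2 kcal/mol; the isopropyl member's barrier less the 4-chlorophenyl member's makes a gap of +3.4 kcal/mol before the change and of +3.5 kcal/mol after, a move of 0.1 kcal/mol. For the 562 pairs counted in this class, which 457 reactions make up, 1.6 kcal/mol is the median size of a barrier's move and 0.2 kcal/mol that of a gap's; eight of ten gaps move by 0.5 kcal/mol or less; among the 276 pairs with a called gap in the gas phase the order is the same in the conductor-like model of toluene for 243, the other way round for none and too close to call for 33; this pair is among those counted. Turning to a further pair of the class, the estimate of the gap in the conductor-like model of toluene is the gap in the gas phase, to within 0.5 kcal/mol in eight cases of ten; a single barrier is another matter: its median move, 1.6 kcal/mol, is at least twice the gap's, 0.2 kcal/mol; what is counted is how the change of medium carries through a pair, not the error of the continuum model. Worked on this pair: a move of 0.1 kcal/mol, within the 0.5 kcal/mol that eight of ten keep; and the order stands: the lower barrier is the 4-chlorophenyl member's in the gas phase and in the conductor-like model of toluene.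

How often such an estimate holds was counted on some computed cases of the class; for further cases it may hold less often.

The def2-SVP basis is too small for the bonds of oxidised sulfur. Outside that comparison, on the same geometries, the more reliable ωB97M-V/def2-TZVP gives gas-phase barriers of 19.7 kcal/mol for the 4-chlorophenyl member and 21.9 kcal/mol for the isopropyl member.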